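Which bonds have to be made and broken in `c1coc([S@@:2]([S:8][CH3:3])=[O:6])n1>>[CH2:3]=[S:8].c1coc([S:2][OH:6])n1`? H3-O6 forms, while H3-C3 and S8-S2 break. As drawn, from left to right, this step is a syn elimination of a thiosulfinate over five centres, giving a thiocarbonyl compound and a sulfenic acid. Look at the reactant, `[CH3:3][S:8][S@@:2](=[O:6])c1ncco1`: what do you find at S2? You find a double bond to O6, a single bond to S8 and a single bond to a ring carbon. That carbon lies between the oxygen and the nitrogen of a five-membered oxazole ring. And at S8? It bears the methyl group, whose carbon is C3 and whose hydrogens include H3. At the saddle point the reacting atoms form a ring of five atoms: C3, H3, O6, S2 and S8. What do you have at the end? C3-S8 rises to a double bond in `[CH2:3]=[S:8]`, and S2-O6 drops to a single bond in `[OH:6][S:2]c1ncco1`, where O6 now bears the former H3. On geometries from B3LYP-D3(BJ)/def2-SVP throughout: electronic energies in the gas phase, with barriers from the reactant at its lowest located minimum. This step's barrier reads 15.9 kcal/mol at B3LYP-D3(BJ)/def2-SVP and 27.7 kcal/mol at ωB97M-V/def2-TZVP, a move by +11.8 kcal/mol. The median move among 96 steps of its class computed alike is +10.6 kcal/mol; the middle eight tenths reach from +9.5 kcal/mol to +11.8 kcal/mol: this step lies at the upper edge of that span. The barrier at B3LYP-D3(BJ)/def2-SVP with the class's median added came within 1.2 kcal/mol of the barrier at ωB97M-V/def2-TZVP in eight of ten or more of these steps: allow for as much on a next step of the class. With nothing added this step's barriers at B3LYP-D3(BJ)/def2-SVP and at ωB97M-V/def2-TZVP lie 11.8 kcal/mol apart; the sum comes to 26.5 kcal/mol with the median, 1.2 kcal/mol away: within the allowance. The 96 steps counted include this step.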